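In `c1cc(ccc1)CC[C@H](C(=O)Nc1cnc2c(cccc2)c1)NC([C@H]1C[C@H](N)C[N:3]1CCC[CH2:7][Br:6])=O>>n1cc(cc2c1cccc2)NC(=O)[C@H](NC(=O)[C@H]1C[C@@H](C[N+:3]12[CH2:7]CCC2)N)CCc1ccccc1.[Br-:6]`, one bond has to be made, N3-C7, and one has to be broken, C7-Br6. As drawn, the step is a displacement of bromide by an amine of the same chain, which closes a ring.

The reactant holds a saturated five-membered ring that contains one nitrogen. That ring nitrogen is N3. It is bonded to three carbons: two of them belong to the ring, and the third belongs to a chain of four carbons. The terminal methylene of this chain, C7, bears Br6. One ring carbon next to N3 carries an amide group, which joins the ring to the rest of the molecule, and the other ring neighbour of N3 is a plain methylene. A primary amino group stands elsewhere on the ring, on a carbon with no bond to N3. The product has a second five-membered ring that shares the ring nitrogen, which now has four carbon neighbours and a formal positive charge. Bromide is a separate anion.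

How long are the two reacting bonds in each picture? The reactant shows a C7-Br6 distance of 1.95 Å at the start of the path. The saddle point has 2.00 Å for N3-C7 and 2.51 Å for C7-Br6 in the transition state. The product has N3-C7 measuring 1.50 Å at the path's product end.

Throughout, bond orders are Wiberg values, from GFN2-xTB. How much of each bond is present at the saddle point? The computed structure has a bond order of 0.35 for N3-C7 at the transition state and a bond order of 0.54 for C7-Br6.

How high does this structure stand, and where do the products lie?

The energies and geometries are those of OrbMol v2, which is a neural network potential. For this step, energies are gas-phase free energy (298 K and 1 atm, Grimme's treatment of low modes), counted from the starting minimum, if nothing else is said. The computation yields a barrier that comes to 24.9 kcal/mol. The step has a -13.3 kcal/mol reaction energy between the two end minima, with the products still together as an ion pair. The barrier comes from a single starting conformer. The potential stands in for ωB97M-V in def2-TZVPD.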